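`C[c:1]1[n:2][n:5][cH:6][n:8][n:10]1.C[C:4](C)=[CH2:7]>>C[C@:1]12[N:2]=[N:5][C@H:6]([N:8]=[N:10]1)[C:4](C)(C)[CH2:7]2`

`C[c:1]1[n:2][n:5][cH:6][n:8][n:10]1.CC(C)[C:4](C)=[CH2:7]>>CC(C)[C@@:4]1(C)[C@H:6]2[N:5]=[N:2][C@:1](C)([N:10]=[N:8]2)[CH2:7]1`

The pair shown is made of two reactions of a single class: each time, from left to right as drawn, a Diels-Alder reaction of an azine with an alkene or allene.

One group separates the two structures: the methyl member has a methyl group on C4 where the isopropyl member has an isopropyl group. On the left of each reaction stand two molecules. One is the same six-membered ring of four nitrogens and two carbons, with a methyl group on C1 and a hydrogen on C6. The other is an alkene, with C7 as its methylene end and C4 as its substituted end. On the right of each stands a single bicyclic molecule, with C1 and C6 as bridgeheads. The right-hand side has two bonds that the left-hand side lacks: C1-C7 and C6-C4 are new bonds. The double bond C7-C4 drops to a single bond. In the ring, C1-N2, C1-N10, N5-C6 and N8-C6 each drop to a single bond, and N2-N5 and N10-N8 each rise to a double bond. These two nitrogen pairs and C7-C4 are the three bridges between C1 and C6. The changed group sits directly on C4, one of the atoms whose bonds change, on the left-hand side and on the right-hand side alike.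

Only the kind of energy changes; level and medium stay B3LYP-D3(BJ)/def2-SVP and the gas phase; one definition serves both members: right-hand side less left-hand side, taken between the separate, relaxed molecules of the two sides; a difference of 1.0 kcal/mol or less is too close to call; above that, the lower reaction energy is the more negative or less positive one; the four numbers rest on the structures optimised at B3LYP-D3(BJ)/def2-SVP, on which the harmonic frequencies are computed at the same level; each free energy is that of ideal gases at 1 atm and 298.15 K; where two molecules become one, the free motion of two is traded for vibration in one, and the entropy so lost puts the reaction energy in free energy above the electronic one. In electronic energy, -21.1 kcal/mol is computed as the reaction energy of the methyl member, -20.8 kcal/mol as that of the isopropyl member: too close to call, the difference being 0.3 kcal/mol. The reaction energies in free energy are -1.4 kcal/mol (the methyl member) and -0.2 kcal/mol (the isopropyl member); the methyl member's reaction energy is the lower of the two, by 1.2 kcal/mol. On paper, the isopropyl member's reaction forwards and the methyl member's backwards add up to an exchange, whose energy is the isopropyl member's reaction energy less the methyl member's. As the kind of energy changes, the methyl member's reaction energy shifts by +19.7 kcal/mol, the isopropyl member's by +20.6 kcal/mol; the difference was +0.3 kcal/mol and becomes +1.2 kcal/mol: a change of 0.9 kcal/mol. In this class, where 319 pairs of 277 reactions are counted, a pair's difference changes by a median of 0.6 kcal/mol, against 18.9 kcal/mol for a reaction energy alone, both as sizes; in eight pairs out of ten the change is 1.1 kcal/mol or less; of 233 pairs with a lower member in electronic energy, that member is still the lower in free energy in 213, the other one in none, and the call is too close in 20; the pairs counted for the class include this pair. In the case of one more pair from this class, no correction is applied: the difference in electronic energy is taken over in free energy, and eight times out of ten that misses by 1.1 kcal/mol or less; of the 233 ranked pairs the ranking survives in 213; one reaction energy alone shifts by 18.9 kcal/mol in the median, at least double the 0.6 kcal/mol of a difference; the accuracy of the harmonic treatment is not what these counts test. This pair: a change of 0.9 kcal/mol in the difference, within the 1.1 kcal/mol that covers eight pairs in ten; in electronic energy no lower member can be named, while in free energy the methyl member lies lower.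

How often such an estimate holds was counted on some computed cases of the class; for further cases it may hold less often.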